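The bonds to make and break can be read from the drawing `COC(=O)[CH-:4][S@@+:5](C)[CH2:7][C:9](N(C)C)=[CH2:2]>>COC(=O)[C@H:4]([CH2:2][C:9](N(C)C)=[CH2:7])[S:5]C`: C2-C4 forms and C7-S5 breaks. The step drawn here, read from left to right, is a [2,3]-sigmatropic rearrangement of an allylic sulfonium or ammonium ylide. The reactant is one overall neutral molecule with two formal charges on neighbouring atoms: S5 carries the plus charge and C4 the minus charge. S5 is drawn as a stereocentre and holds three carbons: a methyl group, C4 and C7. C4 bears one hydrogen and the methyl ester group. C7 is a methylene that links S5 to C9, and C9 carries a dimethylamino group and a double bond to the methylene end C2. The atoms C4, S5, C7, C9 and C2 make a chain of five, and its two ends are the atoms that join. In the product, C2-C9 drops to a single bond and C9-C7 rises to a double bond, with C7 now the methylene end on C9. The formal charges are gone: S5 is a neutral sulfide sulfur joined to its methyl group and C4, and C4 is a new stereocentre bearing hydrogen, the ester group, S5 and C2. Both barriers start from the reactant at its lowest located minimum; B3LYP-D3(BJ)/def2-SVP, gas phase, is the level of geometries, harmonic frequencies and energies alike; in this class one molecule passes through the saddle point. To the electronic barrier is added the change in zero-point energy, the energy that a molecule's vibrations keep even at absolute zero. A barrier of 10.3 kcal/mol with zero-point energy stands beside this step's electronic barrier of 12.0 kcal/mol: the correction is -1.7 kcal/mol. A median correction of -0.9 kcal/mol comes from 67 counted steps of the class; the range -1.5 kcal/mol to -0.6 kcal/mol covers four of five; the step told here lies under that range. On a further step of the class take 0.9 kcal/mol off the electronic barrier and keep a margin of 0.6 kcal/mol: that held in at least four of five counted steps. Tried on this step: 12.0 kcal/mol with 0.9 kcal/mol taken off comes to 11.1 kcal/mol; the calculation gives 10.3 kcal/mol: 0.8 kcal/mol off, outside the margin. This step's electronic barrier is better taken from ωB97M-V/def2-TZVP, which on the same geometries gives 21.5 kcal/mol.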